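Let us start with what is drawn on the board. The dipole `CC(C)/C=[S+]/[O-]` carries an isopropyl group on its carbon. In one member it meets the alkene `C=CC(=O)N(C)C`, in the other the alkene `C=CC1CC1`. We write the dimethylcarbamoyl member out with its labels: `CC(C)/[CH:6]=[S+:3]/[O-:5].CN(C)C(=O)[CH:4]=[CH2:9]>>CC(C)[C@@H:6]1[S:3][O:5][CH2:9][C@H:4]1C(=O)N(C)C`. Two bonds form, C6-C4 and O5-C9, and a ring of five atoms closes. C6-S3 and C4-C9 each drop to a single bond. C6 bears the isopropyl group, and C9 is the bare methylene end. The one thing we change is the group on C4, an atom that gains a bond: dimethylcarbamoyl in one member, cyclopropyl in the other.

What would we look for from the structures alone? The forecaster reasoned that O5 would be the nucleophilic end of the dipole. It argued that a withdrawing group on the alkene should make C9 the electrophilic site. The carbonyl of the dimethylcarbamoyl group should conjugate with the alkene and lower its acceptor orbital. The forecaster judged the cyclopropyl group to be a mild donor, and it thought this regiochemistry would be mismatched for such an alkene. The forecaster expected the dimethylcarbamoyl member to have the lower barrier, and it guessed a size for the gap.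

Unless something else is named, an energy here is an electronic energy at ωB97M-V/def2-TZVP on geometries from B3LYP-D3(BJ)/def2-SVP in the gas phase, and a barrier is counted from the separated molecules. The members are compared by their exo transition states, and the endo ones are left out. On the direction of the effect, the blind forecast that the dimethylcarbamoyl member would have the lower barrier holds: the barrier in electronic energy above the separated molecules at ωB97M-V/def2-TZVP//B3LYP-D3(BJ)/def2-SVP in the gas phase for the dimethylcarbamoyl member, 17.8 kcal/mol, is lower than that for the cyclopropyl member, 23.4 kcal/mol. The blind forecast of 3.0 kcal/mol for the gap by which the dimethylcarbamoyl member would lie below the other, both barriers taken in electronic energy above the separated molecules at ωB97M-V/def2-TZVP//B3LYP-D3(BJ)/def2-SVP in the gas phase, came out 2.6 kcal/mol too small. Going from the cyclopropyl member to the dimethylcarbamoyl member, the barrier in electronic energy above the separated molecules at ωB97M-V/def2-TZVP//B3LYP-D3(BJ)/def2-SVP in the gas phase of the dimethylcarbamoyl member lies 5.6 kcal/mol below that of the cyclopropyl member.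

Now we turn to the two transition states. One word on terms: by bond order is meant the Wiberg bond order in the IAO basis, at B3LYP-D3(BJ)/def2-SVP. The two members are about the same in the C6-C4 distance, the O5-C9 distance, the mean share of their change in bond order that the two forming bonds have made and the synchronicity, all at the transition state. The bond to ask about is C6-C4, on the atom that carries the changed group. Its partner is O5-C9. At the transition state of the cyclopropyl member, C6-C4 and O5-C9 are about equally far along. Turning to the dimethylcarbamoyl member, O5-C9 and C6-C4 are about equally far along at the transition state of the dimethylcarbamoyl member. Where do the saddle points sit on the path? The transition state is early in both members.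

Where does the step end? The reaction energy in electronic energy between the separate, relaxed molecules of the two sides at ωB97M-V/def2-TZVP//B3LYP-D3(BJ)/def2-SVP in the gas phase for the cyclopropyl member, -35.2 kcal/mol, is higher than that for the dimethylcarbamoyl member, -36.6 kcal/mol. And on the level used for the geometries? The barrier in electronic energy above the separated molecules at B3LYP-D3(BJ)/def2-SVP in the gas phase for the dimethylcarbamoyl member, 5.6 kcal/mol, is lower than that for the cyclopropyl member, 12.2 kcal/mol.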